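Start with the drawing: `CCC/C(C)=[C:4]1\[CH2:9][C:8](=O)[O:2]1`. The molecule holds a single ring, and that ring has four members. C8 carries a carbonyl oxygen and is joined to the ring oxygen O2, so the ring is a lactone. C9 is a methylene group standing between C8 and C4. C4 is bonded to O2 and has an exocyclic double bond to a carbon that bears a methyl group and a propyl group.

In what ways can this ring fall into two molecules? Each way breaks two opposite ring bonds, and the ring has two such pairs. One branch is drawn as `CCC/C(C)=[C:4]1\[CH2:9][C:8](=O)[O:2]1>>CCCC(C)=[C:4]=[CH2:9].O=[C:8]=[O:2]`. Here C9-C8 and O2-C4 break, and C9-C4 and C8-O2 each rise to a double bond. The products are the allene `C=C=C(C)CCC` and carbon dioxide, `O=C=O`. The other branch is `CCC/C(C)=[C:4]1\[CH2:9][C:8](=O)[O:2]1>>CCCC(C)=[C:4]=[O:2].O=[C:8]=[CH2:9]`. Here C9-C4 and C8-O2 break, and C9-C8 and O2-C4 each rise to a double bond. The products are `CCCC(C)=C=O` and `C=C=O`, and both are ketenes.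

Which pair should give way more readily? The forecaster reasoned that C8-O2 would be the weakest bond in the ring. The forecaster thought that the electrons of C9-C4 would flow smoothly into a new cumulated double bond at C4. It reasoned that the alkyl groups would stabilise the substituted ketene. The forecaster judged that O2-C4 would be strong and stiff through conjugation of the oxygen lone pair with the exocyclic double bond. It argued that the release of carbon dioxide would be felt only late, and that bending the alkene into an allene would have to be paid for at the transition state. The forecaster expected that the loss of a ketene would have the lower barrier, and it guessed a figure for the gap.

Energies are given in electronic energy at ωB97M-V/def2-TZVP//B3LYP-D3(BJ)/def2-SVP in the gas phase, unless something else is named, and a barrier is counted from the reactant at its lowest located minimum. The blind forecast that the loss of a ketene path would have the lower barrier does not hold: the barrier in electronic energy above the reactant at its lowest located minimum at ωB97M-V/def2-TZVP//B3LYP-D3(BJ)/def2-SVP in the gas phase on the loss of a ketene path, 54.8 kcal/mol, is higher than that on the loss of carbon dioxide path, 48.6 kcal/mol. As for the size of the gap, the blind forecast of 8.0 kcal/mol for the gap by which the loss of a ketene path would lie below the other, both barriers taken in electronic energy above the reactant at its lowest located minimum at ωB97M-V/def2-TZVP//B3LYP-D3(BJ)/def2-SVP in the gas phase, came out 14.2 kcal/mol too large.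

What do the two saddle points look like? By bond order is meant the Wiberg bond order in the IAO basis, at B3LYP-D3(BJ)/def2-SVP. The saddle point on the way to carbon dioxide shows 1.78 Å for C9-C8 and 2.17 Å for O2-C4 at the transition state of the loss of carbon dioxide path. Its bond orders say that on average the two breaking bonds stand at 61% of their change in bond order. Which of the two bonds has moved on? At the transition state of the loss of carbon dioxide path, O2-C4 is further along than C9-C8.

The saddle point on the way to the two ketenes shows 1.64 Å for C9-C4 and 2.46 Å for C8-O2 at the transition state of the loss of a ketene path. Its bond orders say that on average the two breaking bonds stand at 56% of their change in bond order. The same question applies here. At the transition state of the loss of a ketene path, C9-C4 is less advanced than C8-O2.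

Where does that leave the fork? The loss of carbon dioxide path is favoured over the loss of a ketene path, of the paths computed. In the calculation, the barrier in electronic energy above the reactant at its lowest located minimum at ωB97M-V/def2-TZVP//B3LYP-D3(BJ)/def2-SVP in the gas phase of the loss of a ketene path lies 6.2 kcal/mol above that of the loss of carbon dioxide path.

What sets the two transition states apart? Take the extent of bond change to begin with. The mean share of their change in bond order that the two breaking bonds have made at the transition state of the loss of carbon dioxide path, 61%, and that at the transition state of the loss of a ketene path, 56%, are about the same. The next question is how evenly the two breaking bonds share that change. The synchronicity at the transition state of the loss of carbon dioxide path, 0.67, is larger than that at the transition state of the loss of a ketene path, 0.48. Then comes the place of each saddle point along its path: the transition state of the loss of carbon dioxide path is late, and the transition state of the loss of a ketene path is central.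

How do the two product sides compare? The reaction energy in electronic energy between the separate, relaxed molecules of the two sides at ωB97M-V/def2-TZVP//B3LYP-D3(BJ)/def2-SVP in the gas phase on the loss of a ketene path, 31.5 kcal/mol, is higher than that on the loss of carbon dioxide path, 2.2 kcal/mol.

And the energies from the geometry level itself? The barrier in electronic energy above the reactant at its lowest located minimum at B3LYP-D3(BJ)/def2-SVP in the gas phase on the loss of carbon dioxide path, 45.1 kcal/mol, is lower than that on the loss of a ketene path, 52.0 kcal/mol.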